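Question: for the cycloaddition of `[CH2:7]=[CH:3][C:5](=[O:9])C(F)(F)F` with `[CH:4]1=[CH:6]CC1` to give `FC(F)(F)C1=CC[C@@H]2CC[C@@H]2O1`, follow the reaction along its path and state where the transition state lies, how high the barrier is, and how the two new bonds stand relative to each other.

The reacting atoms form a ring of six atoms at the transition state: C7, C3, C5 and O9 come from the enone, C4 and C6 from cyclobutene, and the arrangement is exo. With labels the reaction is `FC(F)(F)[C:5]([CH:3]=[CH2:7])=[O:9].C1C[CH:4]=[CH:6]1>>FC(F)(F)[C:5]1=[CH:3][CH2:7][C@@H:6]2CC[C@@H:4]2[O:9]1`. In the enone, C5 carries the trifluoromethyl group and the carbonyl oxygen O9, and the vinyl group runs from C3 to the methylene end C7. In cyclobutene, C4 and C6 are the two alkene carbons of a four-membered ring.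

Reading the drawn structures gives the list of changes. C7-C6 forms. O9-C4 forms. C3-C5 rises to a double bond. C7-C3 drops to a single bond, C5-O9 drops to a single bond, and C6-C4 drops to a single bond. The product therefore holds a new oxygen-containing ring fused to the four-membered ring that cyclobutene brings along.

Three things are open. Does the path pass through one stage or through several? Where on the path does the transition state lie? Which of the two new bonds has come further there?

Two conventions are needed for the answer. For bond orders and charges, the bond orders are of Wiberg's kind, in the IAO basis and the charges are IAO charges. For the energies, the level is B3LYP-D3(BJ)/def2-SVP in the gas phase and the energies are given in electronic energy, unless something else is named; a barrier is counted from the complex of the two partners.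

On the overall form of the path, the path runs in one stage.

Start at the reactant end and look at the two contacts that are to become bonds, the carbon-carbon contact at the methylene end and the oxygen-carbon contact at the carbonyl end. 1% into the stretch of the path in which the bonds change, the electronic energy at B3LYP-D3(BJ)/def2-SVP in the gas phase stands at 8.7 kcal/mol above the complex of the two partners; C7-C6 is 2.65 Å long (bond order 0.06), O9-C4 is 2.57 Å long (0.04).

The next thing to look for is the top of the energy profile. In the calculation, the transition state lies at 41% of the stretch of the path in which the bonds change. As to its character, judged by how far the bond changes have come, the transition state is early. Of the two new bonds, C7-C6 is further along than O9-C4 at the transition state.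

How high is the top? The optimised structures yield a barrier of 17.2 kcal/mol in electronic energy above the complex of the two partners at B3LYP-D3(BJ)/def2-SVP in the gas phase. Single-point energies on the same geometries put it at a barrier of 21.2 kcal/mol in electronic energy above the complex of the two partners at ωB97M-V/def2-TZVP//B3LYP-D3(BJ)/def2-SVP in the gas phase.

How far along does each new bond reach the middle of its own change? For the carbon-carbon bond, C7-C6 is half changed at 46% of the stretch of the path in which the bonds change. For the oxygen-carbon bond, O9-C4 is half changed at 60% of that stretch.

Finally, move past the top toward the product and look once more at the same two distances and their bond orders, and at the energy. 51% into the stretch of the path in which the bonds change, the electronic energy at B3LYP-D3(BJ)/def2-SVP in the gas phase stands at 15.6 kcal/mol above the complex of the two partners; C7-C6 is 1.96 Å long (bond order 0.59), O9-C4 is 2.15 Å long (0.35).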